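`C[Si](C)(C)[N:8]=[N+:9]=[N-:3].CC(=O)[C:5](C)=[CH2:6]`

Two bonds form, N8-C6 and N3-C5, and in the same step N8-N9 drops to a single bond and C6-C5 drops to a single bond. No bond breaks. One molecule is trimethylsilyl azide, `C[Si](C)(C)[N:8]=[N+:9]=[N-:3]`. Its chain of three nitrogens runs from N8, which carries the silicon atom, through N9 to the terminal N3. As drawn, N9 bears a formal positive charge and N3 a formal negative one, and the silicon atom holds three methyl groups. The other molecule is methyl isopropenyl ketone, `CC(=O)[C:5](C)=[CH2:6]`. Its carbon-carbon double bond joins C6, a methylene end with two hydrogens, to C5, which bears one methyl group and one acetyl group. The carbonyl carbon of the acetyl group is bonded directly to C5. At the transition state the reacting atoms form a ring of five atoms, and the carbonyl of the acetyl group is s-cis to the reacting C6-C5 double bond.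

The product is the triazoline `CC(=O)[C@@:5]1(C)[N:3]=[N:9][N:8]([Si](C)(C)C)[CH2:6]1`, which carries no formal charges. Its five-membered ring runs from C5 through N3, N9, N8 and C6 back to C5, and its one ring double bond lies between N3 and N9. The trimethylsilyl group stays on N8, a neutral nitrogen with three single bonds, to silicon, N9 and C6. C6 ends up as the ring methylene, flanked by N8 and C5. C5 ends up as a ring carbon with four neighbours: N3, C6, the methyl group and the acetyl group. The last two stand outside the ring, and C5 is a stereocentre, drawn in one configuration. The acetyl group remains a ketone in the product.

For this reaction's class there is a card, counted over 46 reactions that we computed ourselves; as drawn, each is a 1,3-dipolar cycloaddition of an azide to an alkene, and each has a path that joins its two ends; all of them are computed here along the path that bonds the substituted carbon of the alkene to the terminal nitrogen of the azide, and pair an azide with a 1,1-disubstituted alkene. The level is ωB97M-V/def2-TZVP//B3LYP-D3(BJ)/def2-SVP in the gas phase, the energies are electronic, and a barrier counts from the separated molecules. The card's median barrier is 19.2 kcal/mol, and eight of ten of its barriers lie between 15.7 kcal/mol and 22.0 kcal/mol. The card's test on itself: each member is left out in turn and given the median of the others; the mean absolute error is 2.5 kcal/mol, and 33% of the estimates lie within two kcal/mol. The card's estimate for this reaction, made without it, comes to 19.2 kcal/mol. Computed for this reaction itself, the barrier is 19.0 kcal/mol. This barrier lies inside the span in which eight of ten of the card's barriers lie. At 0.2 kcal/mol too high, the estimate's miss is smaller than the card's mean error of 2.5 kcal/mol. At the saddle point, for N8-C6 eight of ten of the card's reactions have 2.02 Å to 2.18 Å, the card estimates 2.14 Å, and the calculation gives 2.00 Å; for N3-C5 eight of ten of the card's reactions have 2.14 Å to 2.28 Å, the card estimates 2.18 Å, and the calculation gives 2.23 Å. As judged by how far its bonds have changed, the saddle point is early.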